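How far along its path does the saddle point of this step lie, and where does that place it among steps of its kind?

Let us begin at the reactant end of the path, before any bond has started to change, with the two molecules as drawn: `CC[C:5]#[N+:1][N-:4]C.N#C[C:8](C#N)=[CH2:6]>>CC[C:5]1=[N:1][N:4](C)[CH2:6][C:8]1(C#N)C#N`.

The step drawn here, read from left to right, is a 1,3-dipolar cycloaddition of a nitrile imine to an alkene.

At this end there are two separate molecules. The nitrile imine is `CC[C:5]#[N+:1][N-:4]C`. Its reacting chain runs through three atoms: C5, N1 and N4. C5 is joined to N1 by a triple bond, N1 carries the formal positive charge, and N4 carries the formal negative charge. C5 bears an ethyl group, N4 bears a methyl group, and N1, in the middle, bears no group at all.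

The alkene is `[CH2:6]=[C:8](C#N)C#N`. Its double bond joins C8 and C6. C8 bears two cyano groups and no hydrogen. C6 is a methylene end, with two hydrogens and no other group.

Now read across to the product, `CC[C:5]1=[N:1][N:4](C)[CH2:6][C:8]1(C#N)C#N`. Two bonds form. C5-C8 is a new bond, joining the carbon with the ethyl group to the carbon with the two cyano groups. N4-C6 is a new bond, joining the nitrogen with the methyl group to the methylene end. No bond is drawn as breaking. C5-N1 drops to a double bond, and C8-C6 drops to a single bond. N1-N4 is drawn as a single bond on both sides of the arrow. The formal charges on N1 and N4 are gone, and the product is neutral as drawn.

A ring has closed through C5, N1, N4, C6 and C8. C5 still carries its ethyl group and N4 its methyl group. C8 still carries both cyano groups, and its four neighbours are now C5, C6 and the two cyano carbons. C6 keeps its two hydrogens and stands between N4 and C8. The carbons C5 and C8, each bearing groups, are now neighbours in the ring.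

Energies are electronic, at B3LYP-D3(BJ)/def2-SVP in the gas phase, counted from the complex of the two partners; how far a bond has come means the share made of its change in Wiberg bond order between the path's two ends. This step's barrier is 1.4 kcal/mol and its reaction energy -48.3 kcal/mol. The saddle point in numbers: C5-C8 2.64 Å (bond order 0.12) and N4-C6 2.06 Å (bond order 0.39). 20%: so far, on the mean, the two forming bonds have come at the saddle point; over 273 steps of the class, computed alike, the median is 23%, and the middle eight tenths run from 19% to 26%: this step lies at the lower edge of that span, within a point of its end. Up to a reaction energy of -56.0 kcal/mol, their median, these steps make up the more downhill half, with saddle points at a median of 22%; the other half at 25%: in this class the bonds have come less far at the saddle points of the more downhill steps; this step is of the less downhill half. Three classes, computed alike and ordered by their median reaction energies, each with that median and, behind it, the median of how far the bonds have come at its saddle points: this step's own class, 273 steps: -56.0 kcal/mol, 23%; 434 steps of the kind a 1,3-dipolar cycloaddition of an azide to an alkene: -21.0 kcal/mol, 35%; 58 steps of the kind a 1,5-electrocyclisation of a vinyldiazo compound to a 3H-pyrazole: -2.4 kcal/mol, 41%. In this step's class the bonds have come within 4 points of the class's median in eight of ten or more of the steps: so much to allow for on a next step of the class; less far the more downhill that next step is. For steps of this kind the more reliable ωB97M-V/def2-TZVP puts the reaction energy about 7 kcal/mol lower than B3LYP-D3(BJ)/def2-SVP does, which would make it about -55 kcal/mol for this step. At ωB97M-V/def2-TZVP the median reaction energy for this step's class would be about -63 kcal/mol in place of -56.0 kcal/mol. At ωB97M-V/def2-TZVP the median reaction energy for the 1,5-electrocyclisation of a vinyldiazo compound to a 3H-pyrazole would be about -9 kcal/mol in place of -2.4 kcal/mol.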